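All that the forecaster could see was the structures and the list of bonds that change. No number of the calculation was open to it. The step is drawn as `C[C:9]1=[C:1](C2CC2)[C:2](=O)[C:4](=[O:3])[N:5]1C>>C/[C:9]([C:1](C1CC1)=[C:2]=O)=[N:5]\C.[C-:4]#[O+:3]`. The step drawn here, read from left to right, is a loss of carbon monoxide from a pyrrole-2,3-dione to an imidoylketene.

The reactant holds a five-membered ring of N5, C4, C2, C1 and C9. C4 and C2 are adjacent carbonyl carbons, with O3 on C4 and a second oxygen on C2. N5 carries a methyl group, C9 carries a methyl group and C1 carries the cyclopropyl group. C1 and C9 share the ring double bond. On the product side C4 leaves with O3 as carbon monoxide, so N5-C4 and C4-C2 break. C4-O3 rises to a triple bond. The remaining chain keeps N5, C9, C1 and C2. N5-C9 rises to a double bond, C2-C1 rises to a double bond and C1-C9 drops to a single bond, so C2 ends as the ketene carbon.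

From these structures the forecaster reasoned that the two bonds to C4 would be unequal. The forecaster argued that the bond between the adjacent carbonyl carbons should be the weakest in the ring, since both carbons would already be electron-poor and repulsion of the two oxygens would lengthen it. Its rupture would generate the ketene directly, so C4-C2 was expected to stretch first and farthest. N5-C4 was expected to resist stretching, since lone-pair donation from the nitrogen into the carbonyl should reinforce this amide bond. The forecaster pictured this bond as still short at the transition state, with the departing carbon pivoting toward the nitrogen. The forecaster judged that the loss of carbon monoxide would cost electronic energy, since a ring would be traded for two fragments. It reasoned that a barrier of this type would call for strong heating. The forecaster concluded that the transition state would be central.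

The calculation locates a saddle point with a single imaginary frequency of 207i cm-1. The amide bond of the ring starts from N5-C4 measuring 1.38 Å at the reactant end of the path, and the optimised saddle point has N5-C4 measuring 2.09 Å at the transition state. The forecast of 1.62 Å for N5-C4 was 0.47 Å too short. For the bond joining the two carbonyl carbons, the computed path has C4-C2 measuring 1.56 Å at the reactant end of the path and C4-C2 measuring 2.36 Å at the transition state. The forecast of 2.10 Å for C4-C2 was 0.26 Å too short.

The next question is the height of this saddle point. What follows is electronic energy at ωB97M-V/def2-TZVP on geometries from B3LYP-D3(BJ)/def2-SVP in the gas phase wherever nothing else is named, with each barrier counted from the minimum at the reactant end of the path. With the saddle point and the minima on both sides kept as optimised at B3LYP-D3(BJ)/def2-SVP, the barrier in electronic energy above the minimum at the reactant end of the path in the gas phase comes to 50.3 kcal/mol at B3LYP-D3(BJ)/def2-SVP, 45.0 kcal/mol at B3LYP-D3(BJ)/def2-TZVP, 58.4 kcal/mol at PBE0-D3(BJ)/def2-SVP, 50.7 kcal/mol at ωB97X-D/def2-TZVP and 47.1 kcal/mol at ωB97M-V/def2-TZVP. The blind forecast of 37.0 kcal/mol for the barrier in electronic energy above the minimum at the reactant end of the path at ωB97M-V/def2-TZVP//B3LYP-D3(BJ)/def2-SVP in the gas phase was 10.1 kcal/mol too low. The step as a whole comes to a 32.7 kcal/mol reaction energy in electronic energy between the minima at the two ends of the path at ωB97M-V/def2-TZVP//B3LYP-D3(BJ)/def2-SVP in the gas phase. Continuum media are the next question. Going from the gas phase to a conductor-like polarizable continuum model of toluene at B3LYP-D3(BJ)/def2-SVP, in electronic energy, raises the barrier, counted from the reactant at its lowest located minimum, by 2.7 kcal/mol. Going from the gas phase to a conductor-like polarizable continuum model of acetonitrile at B3LYP-D3(BJ)/def2-SVP, in electronic energy, raises the barrier, counted from the reactant at its lowest located minimum, by 5.1 kcal/mol.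

How far along the path does the saddle point stand? Bond orders are Wiberg bond orders in the IAO basis and charges are IAO charges, at B3LYP-D3(BJ)/def2-SVP. The bonds among N5, C9, C1 and C2 show an N5-C9 bond order of 1.70 at the transition state, a C2-C1 bond order of 1.50 and a C1-C9 bond order of 1.12. The departing fragment shows a C4-O3 bond order of 2.31. The breaking bonds show an N5-C4 bond order of 0.32 and a C4-C2 bond order of 0.20. Charges on the three atoms of the breaking bonds come next. The nitrogen appears as N5 with a charge of -0.17 e at the reactant end of the path and then N5 with a charge of -0.23 e at the transition state. The departing carbon appears as C4 with a charge of 0.38 e at the reactant end of the path and then C4 with a charge of 0.15 e at the transition state. The ketene carbon appears as C2 with a charge of 0.30 e at the reactant end of the path and then C2 with a charge of 0.44 e at the transition state. N5-C4 makes up 41% of the stretching of the two breaking bonds in the imaginary mode, and C4-C2 makes up 59% of the stretching of the two breaking bonds in the imaginary mode. N5-C4 has covered 74% of the way to its product bond order at the transition state, and C4-C2 has covered 78% of the way to its product bond order. On average the two breaking bonds stand at 76% of their change in bond order. The blind forecast that the transition state would be central does not hold: this is a late transition state.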